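In `C[O:8][C:9][O:7]C.O=C1OCC[C:3]1=[CH2:4]>>C[O:8][C@:9]1([O:7]C)[CH2:4][C@:3]12CCOC2=O`, two methoxy oxygens, O7 and O8, sit on the reacting carbon C9, and a ring carbonyl carbon sits next to the reacting carbon C3. The step drawn here, read from left to right, is an addition of a singlet carbene to an alkene (cyclopropanation). The carbene is dimethoxycarbene, `C[O:8][C:9][O:7]C`: C9 carries two bonds, one to O7 and one to O8, and each oxygen bears a methyl group. The alkene is `[CH2:4]=[C:3]1CCOC1=O`, a cyclic ester with a five-membered ring. That ring holds the carbonyl carbon, the ring oxygen, two methylene carbons and C3. C3 is double-bonded to C4, which stands outside the ring as a terminal methylene with two hydrogens. The product, `COC1(OC)C[C@]12CCOC2=O`, is a spiro compound. It has a three-membered ring and a five-membered ring that share one carbon. That shared carbon is C3, and the cyclopropane ring consists of C3, C4 and C9. On the product side two bonds are new, C9-C4 and C9-C3, and C4-C3 drops to a single bond. No atom leaves in this step. C9 now carries four bonds, to O7, O8, C4 and C3.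

The comparison is of electronic energies in the gas phase; reaction energies are differences between the separate, relaxed molecules of the two sides; only the level of the energy changes: the geometries are those of B3LYP-D3(BJ)/def2-SVP. The reaction energy of this step is -42.3 kcal/mol at M06-2X/def2-TZVP, -39.8 kcal/mol at ωB97M-V/def2-TZVP; the shift is +2.5 kcal/mol. Among the 134 steps counted for this class, the shift has a median of +2.9 kcal/mol, eight of ten from +2.3 kcal/mol to +3.4 kcal/mol; this step, one of those counted, lies inside that span. For a further step in this class, the class's rule gives its reaction energy at ωB97M-V/def2-TZVP as the one at M06-2X/def2-TZVP plus 2.9 kcal/mol, allowing 0.6 kcal/mol, as far as that span reaches from the median; it is the shift's spread that the margin measures: how near either level comes to the true value is another matter. For this step the rule yields -42.3 kcal/mol plus 2.9 kcal/mol, that is -39.4 kcal/mol, against -39.8 kcal/mol at ωB97M-V/def2-TZVP; 0.4 kcal/mol apart, inside the margin.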